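Read off the drawing, the reactant is an open chain with two neighbouring stereocentres, one bearing a methyl group and a cyano group, the other an amino group and a hydrazine group: `C[C@@H:3]([C:8]#N)[C@@H:4](N)[NH:1]N>>C/[CH:3]=[CH:4]/N.N#[C:8][NH:1]N`. In this step, as in every member of its class, a carbon-nitrogen bond forms, a carbon-carbon bond breaks, a carbon-nitrogen bond breaks and a carbon-carbon single bond becomes a double bond; the members are steps that start from one molecule, all from two public data sets and recomputed here. In the steps of one class the same bonds change and the same ones share an atom; the members have at most 10 non-hydrogen atoms. In the reactant, N1 is attached to C4, C4 to C3, and C3 to C8, the carbon of the cyano group. Beyond these links, N1 bears one hydrogen and a terminal amino group, C4 bears an amino group and one hydrogen, and C3 bears a methyl group and one hydrogen. N1 and C8 stand at the two ends of this chain of four atoms. The new bond N1-C8 joins them, while C3-C8 and C4-N1 break in the same step and C4-C3 rises to a double bond. At the saddle point, C3, C4, N1 and C8 form a ring of four atoms. Two molecules leave the step. One is the amine `C/[CH:3]=[CH:4]/N`, in which the new double bond carries the methyl group on C3 and the amino group on C4, drawn trans to each other. The other is `N#[C:8][NH:1]N`, in which N1 now bears the cyano group through C8. In this class one molecule passes through the saddle point; its barriers here are measured from the minimum at the reactant end of the path, at B3LYP-D3(BJ)/def2-SVP, gas phase, on that level's own geometries and harmonic frequencies. The energy that vibrations keep at absolute zero, the zero-point energy, differs between starting point and saddle point: that difference is added to the electronic barrier. This step has an electronic barrier of 59.8 kcal/mol; with zero-point energy it stands at 57.7 kcal/mol: a correction of -2.1 kcal/mol. Four in five of 387 counted steps of the class show a correction from -3.4 kcal/mol to -1.6 kcal/mol, median -2.6 kcal/mol; this step's correction lies inside that range. On a further step of the class take 2.6 kcal/mol off the electronic barrier and keep a margin of 1.0 kcal/mol: that held in at least four of five counted steps. On this step the rule predicts 57.2 kcal/mol, the calculation finds 57.7 kcal/mol, 0.5 kcal/mol away, inside the margin.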